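All four paths share one skeleton and one set of bond changes. In `[CH2:4]=[CH:2][O:7][C@@H:5]([CH:8]=[CH2:1])c1cccc(F)c1`, C5 carries the fluorophenyl ring, a hydrogen, the vinyl group made of C8 and C1, and the oxygen O7. O7 in turn carries a second vinyl group, made of C2 and C4. Read along the bonds, this gives an open chain of six atoms: C1, C8, C5, O7, C2, C4. Its two ends are the terminal methylene carbons C1 and C4. The chair E-alkene and boat Z-alkene paths are drawn from the other configuration at C5, `C=CO[C@H](C=C)c1cccc(F)c1`, with the same connectivity. These drawings of the reactant are mirror images, and either enantiomer can take any of the four paths.

To reach the product, the two ends of that chain must join and the chain must open in its middle. C4-C1 forms and O7-C5 breaks. C2-O7 rises to a double bond, which gives the aldehyde group, and C5-C8 rises to a double bond. C4-C2 drops to a single bond, and C8-C1 drops to a single bond. The labelled reaction, here for the boat E-alkene path, is `Fc1cccc([C@@H:5]([O:7][CH:2]=[CH2:4])[CH:8]=[CH2:1])c1>>Fc1cccc(/[CH:5]=[CH:8]/[CH2:1][CH2:4][CH:2]=[O:7])c1`.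

Where, then, do the paths part? The bonds give no fork: they are the same four times. The fork lies in the names. At the transition state the reacting atoms form a ring of six atoms, and this ring is a chair on two paths and a boat on the other two. The new double bond between C5 and C8 has two possible geometries: E in `O=CCC/C=C/c1cccc(F)c1` and Z in `O=CCC/C=C\c1cccc(F)c1`. Each alkene geometry is reached by one chair path and one boat path. Four names result: boat E-alkene, chair E-alkene, boat Z-alkene and chair Z-alkene. Three questions stand open. How far have the bonds come at each transition state? Which path has the smallest barrier, and by how much? Which distance at the transition state goes along with that barrier?

Take the progress of the bonds. For this question, bond orders are Wiberg bond orders in the IAO basis, at B3LYP-D3(BJ)/def2-SVP. Start with the chair paths: the two forming and breaking bonds have made 40% of their change in bond order on average at the transition state of the chair E-alkene path, and the two forming and breaking bonds have made 42% of their change in bond order on average at the transition state of the chair Z-alkene path. The boat paths come next: the two forming and breaking bonds have made 41% of their change in bond order on average at the transition state of the boat E-alkene path, and the two forming and breaking bonds have made 43% of their change in bond order on average at the transition state of the boat Z-alkene path.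

Which of the two bonds, C4-C1 or O7-C5, has come further? On the chair paths, at the transition state of the chair E-alkene path, C4-C1 is less advanced than O7-C5, and O7-C5 is further along than C4-C1 at the transition state of the chair Z-alkene path. On the boat paths, at the transition state of the boat E-alkene path, C4-C1 is less advanced than O7-C5, and at the transition state of the boat Z-alkene path, C4-C1 is less advanced than O7-C5. The calculation also assigns each saddle point a synchronicity. The chair paths show a synchronicity of 0.61 at the transition state of the chair E-alkene path and a synchronicity of 0.66 at the transition state of the chair Z-alkene path. The boat paths show a synchronicity of 0.50 at the transition state of the boat E-alkene path and a synchronicity of 0.58 at the transition state of the boat Z-alkene path. As for the place of the saddle point along the path, the transition state is central in all four paths.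

How high are the barriers? Energies enter here, and with them a convention: barriers are counted from the reactant at its lowest located minimum; unless something else is named they are given in electronic energy, in the gas phase, at ωB97M-V/def2-TZVP//B3LYP-D3(BJ)/def2-SVP. For the four paths, in rising order of the barrier in electronic energy above the reactant at its lowest located minimum at ωB97M-V/def2-TZVP//B3LYP-D3(BJ)/def2-SVP in the gas phase: the chair E-alkene path, 30.8 kcal/mol; the chair Z-alkene path, 32.2 kcal/mol; the boat E-alkene path, 35.6 kcal/mol; the boat Z-alkene path, 36.9 kcal/mol. Across all of them the calculation has a range of 6.1 kcal/mol between the lowest and the highest value of the barrier in electronic energy above the reactant at its lowest located minimum at ωB97M-V/def2-TZVP//B3LYP-D3(BJ)/def2-SVP in the gas phase in the series.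

Now the pair with one ring shape and opposite alkene geometries, the two chair paths. The chair E-alkene path is favoured over the chair Z-alkene path, of the paths computed, and the barrier in electronic energy above the reactant at its lowest located minimum at ωB97M-V/def2-TZVP//B3LYP-D3(BJ)/def2-SVP in the gas phase of the chair E-alkene path lies 1.4 kcal/mol below that of the chair Z-alkene path. Turning to the ring shape at one alkene geometry, the barrier in electronic energy above the reactant at its lowest located minimum at ωB97M-V/def2-TZVP//B3LYP-D3(BJ)/def2-SVP in the gas phase of the boat E-alkene path lies 4.8 kcal/mol above that of the chair E-alkene path.

Do the two products differ in energy? For the whole reaction, in rising order of the reaction energy in electronic energy between the separate, relaxed molecules of the two sides at ωB97M-V/def2-TZVP//B3LYP-D3(BJ)/def2-SVP in the gas phase: the boat E-alkene path, -19.6 kcal/mol, and the chair E-alkene path, -19.6 kcal/mol, about the same; the boat Z-alkene path, -17.8 kcal/mol, and the chair Z-alkene path, -17.8 kcal/mol, about the same.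

Which distances differ among the transition states? For the new bond, in rising order of the length of C4-C1 at the transition state: the chair Z-alkene path, 2.43 Å; the boat Z-alkene path, 2.50 Å, and the chair E-alkene path, 2.50 Å, about the same; the boat E-alkene path, 2.61 Å. For the bond that breaks, in rising order of the length of O7-C5 at the transition state: the chair E-alkene path, 1.95 Å, and the chair Z-alkene path, 1.95 Å, about the same; the boat Z-alkene path, 2.01 Å, and the boat E-alkene path, 2.02 Å, about the same.

Does the O7-C5 distance at the transition state go along with the barrier among these paths?

Among the four paths, in every pair that differs in both, the lower barrier in electronic energy above the reactant at its lowest located minimum at ωB97M-V/def2-TZVP//B3LYP-D3(BJ)/def2-SVP in the gas phase goes with the shorter O7-C5 distance at the transition state; in two further pairs the barrier differs though that distance does not.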